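`c1csc(/[CH:4]=[CH:8]/[CH:2]=[CH2:6])c1.N#C[C:1]#[CH:3]>>N#C[C:1]1=[CH:3][CH2:6][CH:2]=[CH:8][C@H:4]1c1cccs1`

`C[Si](C)(C)/[CH:4]=[CH:8]/[CH:2]=[CH2:6].N#C[C:1]#[CH:3]>>C[Si](C)(C)[C@@H:4]1[CH:8]=[CH:2][CH2:6][CH:3]=[C:1]1C#N`

Read from left to right, both reactions drawn here are of one class: each is a Diels-Alder reaction with an alkyne as the dienophile.

One swap separates the two drawings: the 2-thienyl member carries a 2-thienyl group on C4 of the diene, and the trimethylsilyl member carries a trimethylsilyl group there. Note to self: the thienyl ring is attached through the ring carbon next to sulfur, and the other group through silicon, which holds three methyl groups. The rest is shared. Each diene is a four-carbon chain running C6, C2, C8, C4, with C6 as a bare methylene end. The partner in both is one terminal alkyne: C3 holds a hydrogen, C1 holds the cyano group, and C3-C1 is the triple bond. Two bonds form in both reactions: C6-C3 forms and C4-C1 forms. As drawn, no bond breaks outright. C6-C2 drops to a single bond. C8-C4 drops to a single bond. C2-C8 rises to a double bond. C3-C1 drops to a double bond. So the changed group sits directly on C4, an atom that takes a new bond. Each product is a six-membered carbon ring with double bonds at C3-C1 and C2-C8. In that ring, C6 is a methylene, C4 holds the changed group and a hydrogen, and the neighbouring C1 keeps the cyano group.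

No structure is optimised anew for either level: the geometries are those of B3LYP-D3(BJ)/def2-SVP; a barrier means, for both members, the height above the separated molecules; the kind of energy and the medium stay the same throughout: electronic energy, in the gas phase; no lower barrier is named where the two lie within 1.0 kcal/mol. At M06-2X/def2-TZVP, the 2-thienyl member has a barrier of 17.2 kcal/mol and the trimethylsilyl member one of 18.7 kcal/mol; the gap is 1.5 kcal/mol, and the lower barrier is the 2-thienyl member's. The barriers at ωB97M-V/def2-TZVP are 18.6 kcal/mol for the 2-thienyl member and 19.4 kcal/mol for the trimethylsilyl member; with 0.8 kcal/mol between the two, the barriers are too close to call. Set against M06-2X/def2-TZVP, ωB97M-V/def2-TZVP moves the 2-thienyl member's barrier by +1.4 kcal/mol and the trimethylsilyl member's by +0.7 kcal/mol; the gap between the two, counted as the trimethylsilyl member's barrier less the 2-thienyl member's, changes from +1.5 kcal/mol to +0.8 kcal/mol, by 0.7 kcal/mol. Among 107 counted pairs that 150 reactions of the class form, barriers move by 0.3 kcal/mol in the median, gaps by 0.2 kcal/mol, each taken without its sign; in eight of ten pairs the gap moves by 0.3 kcal/mol at most; of the 65 pairs whose gap is called at M06-2X/def2-TZVP, the order at ωB97M-V/def2-TZVP is the same in 62, the reverse in none and too close to call in 3; this pair is among those counted. When a further pair of the class is taken up, the estimate of the gap at ωB97M-V/def2-TZVP is the gap at M06-2X/def2-TZVP, to within 0.3 kcal/mol in eight cases of ten; a single barrier moves further, though by less than twice as much: 0.3 kcal/mol in the median against 0.2 kcal/mol; how true either level is lies outside these numbers. Here the gap moves by 0.7 kcal/mol, which is beyond the allowance of 0.3 kcal/mol; the pair's order, called at M06-2X/def2-TZVP, comes too close to call at ωB97M-V/def2-TZVP.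

How often such an estimate holds was counted on some computed cases of the class; for further cases it may hold less often.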